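What am I looking at in this step, and which atoms end up bonded to which?

Begin with the groups on the reacting atoms, as the drawing gives them: `[CH:4]#[N+:1][CH2-:7].COC(=O)c1ccc([C:6]#[C:9]C)cc1>>COC(=O)c1ccc([C:6]2=[C:9](C)[CH:4]=[N:1][CH2:7]2)cc1`. As drawn, from left to right, this step is a 1,3-dipolar cycloaddition of a nitrile ylide to an alkyne.

On the left stand two molecules. The nitrile ylide `[CH:4]#[N+:1][CH2-:7]` is a chain of three heavy atoms: C4 carries one hydrogen and a triple bond to N1, N1 has a formal positive charge, and C7 is a methylene end with a formal negative charge. The alkyne `C[C:9]#[C:6]c1ccc(C(=O)OC)cc1` has its triple bond between C6 and C9. C9 carries a methyl group. C6 carries a benzene ring, and para to that link the ring bears a methyl ester group. Neither alkyne carbon bears a hydrogen.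

On the right stands one molecule, `COC(=O)c1ccc([C:6]2=[C:9](C)[CH:4]=[N:1][CH2:7]2)cc1`, with no formal charge on any atom. Two bonds are new, and no bond breaks. C4-C9 forms between the hydrogen-bearing end of the ylide and the methyl-bearing carbon of the alkyne. C7-C6 forms between the methylene end and the carbon that bears the benzene ring. The product contains a five-membered ring of four carbons and one nitrogen. C9-C6 drops to a double bond. The triple bond from C4 to N1 ends as a double bond.

A reaction energy is the difference between the separate, relaxed molecules of the two sides; the comparison is of electronic energies in the gas phase; the two levels differ in how the energy is computed, not in the structures: the geometries are those of B3LYP-D3(BJ)/def2-SVP. For this step the calculation gives a reaction energy of -88.2 kcal/mol at M06-2X/def2-TZVP and of -93.0 kcal/mol at ωB97M-V/def2-TZVP, a shift of -4.8 kcal/mol. Over 296 counted steps of this class, the shift has its median at -4.8 kcal/mol; -5.7 kcal/mol to -4.2 kcal/mol holds eight of ten; among those counted, this step lies inside that span. For a further step of this class, take 4.8 kcal/mol off the value at M06-2X/def2-TZVP, and the result estimates that step's reaction energy at ωB97M-V/def2-TZVP, give or take 0.9 kcal/mol, that span's farthest reach from its median; the margin tells how well the one level can stand in for the other in this class, not how accurate either is. On this step -88.2 kcal/mol less 4.8 kcal/mol gives -93.0 kcal/mol, which is the value computed at ωB97M-V/def2-TZVP to the tenth.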